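Which bonds have to be made and broken in this step: `CC(C)O[c:3]1[n:6][n:4][cH:2][n:1][n:10]1.[CH:9]#[CH:5]>>CC(C)O[C@:3]12[N:6]=[N:4][C@H:2]([N:1]=[N:10]1)[CH:5]=[CH:9]2`?

Two bonds have to be made, C3-C9 and C2-C5, and none has to be broken outright. As drawn, from left to right, this step is a Diels-Alder reaction of an azine with an alkyne. The azine is `CC(C)O[c:3]1[n:6][n:4][cH:2][n:1][n:10]1`, a six-membered ring of two carbons, C3 and C2, and four nitrogens, with the nitrogens paired as N6-N4 and N10-N1. C3 carries an isopropoxy group through its oxygen, and C2 carries a hydrogen. The alkyne is `[CH:9]#[CH:5]`, acetylene itself, with one hydrogen on each of C9 and C5. C3 and C2 stand opposite each other in the ring, and C9 and C5 are the two ends of the triple bond. C9-C5 drops to a double bond. C3-N6, C3-N10, N4-C2 and N1-C2 each drop to a single bond, while N6-N4 and N10-N1 each rise to a double bond. What is new in the product, `CC(C)O[C@:3]12[CH:9]=[CH:5][C@H:2]([N:4]=[N:6]1)[N:1]=[N:10]2`, is a bicyclic skeleton: C3 and C2 are now bridgeheads linked by three bridges of two atoms, and each bears four single bonds, the isopropoxy oxygen on C3 and the hydrogen on C2 among them.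

B3LYP-D3(BJ)/def2-SVP, gas phase, for energies, geometries and harmonic frequencies alike; in this class two molecules meet at the saddle point, and both barriers count from the separated molecules. A barrier with zero-point energy is the electronic barrier plus the change in the energy that vibrations retain at absolute zero. On this step a correction of +1.1 kcal/mol links the electronic barrier, 16.1 kcal/mol, to the barrier with zero-point energy, 17.2 kcal/mol. A median correction of +1.1 kcal/mol comes from 182 counted steps of the class; the range +0.8 kcal/mol to +1.5 kcal/mol covers four of five; the step told here lies inside that range. Once 1.1 kcal/mol was added, the electronic barrier came within the margin, 0.4 kcal/mol, of the barrier with zero-point energy in at least four of five counted steps; estimate a further step likewise. Here: 17.2 kcal/mol by the sum, 17.2 kcal/mol by the calculation: 0.0 kcal/mol apart, inside the margin.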